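Student: When somebody quotes "the barrier" for this cycloaddition, which number do they mean?

Tutor: Let us begin with the structures as drawn. The dipole is `CN(C)C(=O)[CH:6]=[N+:2]=[N-:7]`: the carbon C6 carries a hydrogen and a dimethylamide group, and it is joined through N2 to the terminal nitrogen N7. The alkene is `NC(=O)[CH:5]=[CH2:4]`: C5 bears a primary amide group, while C4 is a plain methylene end. In the product `CN(C)C(=O)[C@@H:6]1[N:2]=[N:7][CH2:4][C@H:5]1C(N)=O` the new bond C6-C5 forms and the new bond N7-C4 forms, so a five-membered ring closes, with the two amide groups on neighbouring ring carbons. C5-C4 drops to a single bond, and C6-N2 drops to a single bond.

Before any number, hear what a forecaster made of these drawings alone. The forecaster reasoned that the dimethylamide group would pull electron density out of the dipole and make it a poorer partner for the alkene. It reasoned that the primary amide would activate the alkene, but that an amide should do so only moderately. The forecaster concluded that the barrier should lie somewhat above that of an unsubstituted pair. For the reaction energy it expected a clear release of energy, since two pi bonds would turn into two sigma bonds. The forecaster thought that the loss of conjugation of both amides and the closing of the ring would take some of that release back.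

Now a convention is needed: energies are given in electronic energy at ωB97M-V/def2-TZVP//B3LYP-D3(BJ)/def2-SVP in the gas phase, unless something else is named, and a barrier is counted from the separated molecules. For the saddle point the calculation gives a barrier in electronic energy above the separated molecules at ωB97M-V/def2-TZVP//B3LYP-D3(BJ)/def2-SVP in the gas phase that comes to 14.7 kcal/mol. On that height, the blind forecast of 17.0 kcal/mol for the barrier in electronic energy above the separated molecules at ωB97M-V/def2-TZVP//B3LYP-D3(BJ)/def2-SVP in the gas phase came out 2.3 kcal/mol too high. The two sides of the reaction are separated by a -39.0 kcal/mol reaction energy in electronic energy between the separate, relaxed molecules of the two sides at ωB97M-V/def2-TZVP//B3LYP-D3(BJ)/def2-SVP in the gas phase. The blind forecast of -31.0 kcal/mol for the reaction energy in electronic energy between the separate, relaxed molecules of the two sides at ωB97M-V/def2-TZVP//B3LYP-D3(BJ)/def2-SVP in the gas phase came out 8.0 kcal/mol too high.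

From here the same saddle point is quoted in other kinds of energy. With the vibrations in their ground levels, going from electronic energy to electronic energy with zero-point energy at B3LYP-D3(BJ)/def2-SVP in the gas phase raises the barrier, counted from the separated molecules, by 2.3 kcal/mol. One step on, going from electronic energy to enthalpy at B3LYP-D3(BJ)/def2-SVP in the gas phase raises the barrier, counted from the separated molecules, by 1.2 kcal/mol.

The free energy of activation is the free-energy difference between the transition state and the starting molecules at a chosen temperature and standard state, the quantity that enters a rate expression.

In the plain harmonic treatment, going from electronic energy to free energy (harmonic, 1 atm) at B3LYP-D3(BJ)/def2-SVP in the gas phase raises the barrier, counted from the separated molecules, by 16.1 kcal/mol. Changing the standard state leaves a barrier in free energy (harmonic, 1 M) above the separated molecules at ωB97M-V/def2-TZVP//B3LYP-D3(BJ)/def2-SVP in the gas phase that comes to 28.9 kcal/mol. Treating the low modes differently as well, one arrives at a barrier in free energy (low modes after Grimme, 1 M) above the separated molecules at ωB97M-V/def2-TZVP//B3LYP-D3(BJ)/def2-SVP in the gas phase that comes to 29.5 kcal/mol.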